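Start from the structures: `FC(F)(F)[C:8](=[O:2])[CH2:6][B:4]1OCCCO1>>FC(F)(F)[C:8]([O:2][B:4]1OCCCO1)=[CH2:6]`. C8 is the carbonyl carbon, with O2 on it and the trifluoromethyl group as one neighbour. Its other neighbour is C6, a methylene, and C6 carries B4. Apart from C6, B4 has two ring oxygens on it. The ring as drawn holds six atoms: boron, two oxygens and three carbons. It is drawn alike on both sides of the arrow.

On the right-hand side, B4 sits on O2 and C6 is a methylene end doubly bonded to C8. So the B4-O2 bond forms and the B4-C6 bond breaks. C6-C8 rises to a double bond, and C8-O2 drops to a single bond.

As drawn, from left to right, this step is a 1,3-shift of boron from carbon to oxygen in an alpha-boryl ketone.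

The saddle point and the minima on both sides come from an optimisation at B3LYP-D3(BJ)/def2-SVP in the gas phase. B3LYP/6-31G(d) and ωB97X-D/6-311+G(d,p) enter as single points on those geometries. The atoms stay where that optimisation left them.

What is open: how high is the barrier of this step at each level? How far apart do the numbers for this saddle point lie? And what does each level give for the reaction energy?

Convention for these notes: unless something else is named, an energy here is an electronic energy at B3LYP-D3(BJ)/def2-SVP in the gas phase and a barrier is counted from the reactant at its lowest located minimum.

Shifts come ahead of the barriers. Taking the levels by their names, the one that shares its functional's name with the geometry's own level comes up to begin with.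

Set against B3LYP-D3(BJ)/def2-SVP, B3LYP/6-31G(d)//B3LYP-D3(BJ)/def2-SVP moves the barrier, counted from the reactant at its lowest located minimum, by 0.2 kcal/mol: the two values count as about the same (this shift includes the effect of dropping the dispersion correction); both barriers are in electronic energy in the gas phase.

Then comes the level with another functional name and another basis set.

Set against B3LYP-D3(BJ)/def2-SVP, ωB97X-D/6-311+G(d,p)//B3LYP-D3(BJ)/def2-SVP raises the barrier, counted from the reactant at its lowest located minimum, by 2.0 kcal/mol; both barriers are in electronic energy in the gas phase.

With the shifts noted, on to the heights themselves: on the geometries optimised at B3LYP-D3(BJ)/def2-SVP, the saddle point's and those of the minima on both sides, the barrier in electronic energy above the reactant at its lowest located minimum in the gas phase comes to 35.6 kcal/mol at B3LYP-D3(BJ)/def2-SVP, 35.8 kcal/mol at B3LYP/6-31G(d) and 37.6 kcal/mol at ωB97X-D/6-311+G(d,p).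

Now the other end of the path: where does the product sit against the reactant? The calculation gives the step a reaction energy of -12.7 kcal/mol between the reactant and the product, each at its lowest located minimum, in electronic energy at B3LYP-D3(BJ)/def2-SVP in the gas phase. The next level along brings a reaction energy of -12.4 kcal/mol between the reactant and the product, each at its lowest located minimum, in electronic energy at B3LYP/6-31G(d)//B3LYP-D3(BJ)/def2-SVP in the gas phase. The last of the three gives a reaction energy of -8.8 kcal/mol between the reactant and the product, each at its lowest located minimum, in electronic energy at ωB97X-D/6-311+G(d,p)//B3LYP-D3(BJ)/def2-SVP in the gas phase.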